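`COC(C[C:9]#[CH:3])OC.C[S:4][OH:5]`

The bonds to be made are C3-H5 and C9-S4 and the bond to be broken is O5-H5, in the reaction `COC(C[C:9]#[CH:3])OC.C[S:4][OH:5]>>COC(C[C:9](=[CH2:3])[S@:4](C)=[O:5])OC`. The step drawn here, read from left to right, is a syn addition of a sulfenic acid to an alkyne over five centres, giving the vinyl sulfoxide. Two molecules stand on the left. The alkyne is a four-carbon chain: C3 is its terminal carbon and carries one hydrogen, and C9, joined to C3 by the triple bond, carries a methylene group. That methylene group leads on to a carbon bearing one hydrogen and two methoxy groups. In the sulfenic acid, S4 carries a methyl group and O5, and O5 carries H5. One molecule stands on the right, and it holds every atom of both partners. H5 passes from O5 to C3, which carries two hydrogens in the product as a methylene end. C9 bears no hydrogen on either side; its three neighbours in the product are C3, through a double bond, the methylene group of the chain, and S4. S4 there carries the methyl group, C9 and O5, with O5 drawn as a doubly bonded oxygen that bears no hydrogen. The drawing gives S4 a definite configuration, so the product is written as one of its two mirror-image forms. The energies are electronic, in the gas phase; by reaction energy is meant the difference between the separate, relaxed molecules of the two sides; the two levels differ in how the energy is computed, not in the structures: the geometries are those of B3LYP-D3(BJ)/def2-SVP. This step's reaction energy is -27.9 kcal/mol at B3LYP-D3(BJ)/def2-SVP and -30.1 kcal/mol at ωB97M-V/def2-TZVP; that is a shift of -2.2 kcal/mol. In this class, with 339 steps counted, the median shift is -4.4 kcal/mol and eight of ten fall between -5.1 kcal/mol and -2.8 kcal/mol; among those counted, this step lies over that span. As to a further step of the class, the estimate of the reaction energy at ωB97M-V/def2-TZVP is the value at B3LYP-D3(BJ)/def2-SVP less 4.4 kcal/mol, usually to within 1.6 kcal/mol (how far that span reaches from its median); it is the shift's spread that the margin measures: how near either level comes to the true value is another matter. This step by the rule: -27.9 kcal/mol less 4.4 kcal/mol comes to -32.3 kcal/mol, where ωB97M-V/def2-TZVP gives -30.1 kcal/mol, a gap of 2.2 kcal/mol, outside the margin; without the median shift the gap is the same, 2.2 kcal/mol.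

How often such an estimate holds was counted on some computed cases of the class; for further cases it may hold less often.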